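`C[CH:3]=[N+:2]=[N-:4].Fc1cc(F)cc(C[C:5]#[CH:9])c1>>C[C@@H:3]1[N:2]=[N:4][CH:9]=[C:5]1Cc1cc(F)cc(F)c1`

`[CH2:3]=[N+:2]=[N-:4].Fc1cc(F)cc(C[C:5]#[CH:9])c1>>Fc1cc(F)cc(C[C:5]2=[CH:9][N:4]=[N:2][CH2:3]2)c1`

One class holds both reactions shown: taken from left to right as drawn, either one is a 1,3-dipolar cycloaddition of a diazo compound to an alkyne.

The same alkyne stands on the left-hand side of the methyl member and of the hydrogen member. Its carbon C9 carries a hydrogen atom, and C5 carries a methylene link to a phenyl ring with two fluorine atoms. Beside the alkyne stands a diazo compound, a chain of C3, N2 and N4 drawn with a positive formal charge on N2 and a negative one on N4. On the right-hand side of each reaction stands one molecule, whose ring of five atoms runs C3, N2, N4, C9, C5 and back to C3. The right-hand side has two bonds that the left-hand side lacks: C3-C5 forms, joining the diazo carbon to the alkyne carbon with the methylene link, and N4-C9 forms, joining the terminal nitrogen to the alkyne carbon that bears hydrogen. As drawn, no bond breaks. C3-N2 drops to a single bond; C5-C9, drawn triple on the left, is a double bond in the ring; and both formal charges are gone. The one group that is changed sits on C3, an atom whose bonds change. In the methyl member C3 carries a methyl group and a hydrogen atom on the left-hand side, and it keeps both in the ring on the right-hand side. In the hydrogen member a second hydrogen atom takes the place of that methyl group on each side.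

Either member's reaction energy is a difference between the separate, relaxed molecules of the two sides: right-hand side less left-hand side; the four numbers rest on the structures optimised in the gas phase; the level B3LYP-D3(BJ)/def2-SVP and electronic energy are common to the four reaction energies; reaction energies are ranked with their signs, the more negative being the lower, and not ranked at 1.0 kcal/mol or less apart. In the gas phase the reaction energy of the methyl member is -56.7 kcal/mol and that of the hydrogen member -54.7 kcal/mol; the two differ by 2.0 kcal/mol, with the methyl member the lower. In a conductor-like polarizable continuum model of acetonitrile the methyl member shows a reaction energy of -58.7 kcal/mol, the hydrogen member one of -56.9 kcal/mol, so that the methyl member lies 1.8 kcal/mol lower. The difference, the hydrogen member's reaction energy less the methyl member's, is what a formal exchange would cost or give: the hydrogen member's reaction forwards together with the methyl member's backwards. As the medium changes, the methyl member's reaction energy shifts by -2.0 kcal/mol, the hydrogen member's by -2.2 kcal/mol; with its sign, the difference is +2.0 kcal/mol before and +1.8 kcal/mol after the change, 0.2 kcal/mol apart. For this class the count runs over 329 pairs, which draw on 315 reactions: signs aside, the median is 1.0 kcal/mol for a reaction energy's shift and 0.6 kcal/mol for a difference's change, and 1.6 kcal/mol bounds the change in eight pairs out of ten; 261 pairs can be ranked in the gas phase, and in the conductor-like model of acetonitrile the ranking is unchanged in 227, reversed in none and lost, as too close, in 34; that count includes this pair. For a pair of the class that was not counted, estimate the difference in the conductor-like model of acetonitrile by the one in the gas phase; eight times out of ten the two lie within 1.6 kcal/mol; of the 261 ranked pairs the ranking survives in 227; single reaction energies are shifted more, but less than twice as much: 1.0 kcal/mol against 0.6 kcal/mol in the median; what is measured is the change of medium, not the error of the continuum model. In this pair the difference changes by 0.2 kcal/mol, within the rule's 1.6 kcal/mol; and the methyl member keeps the lower reaction energy from the gas phase to the conductor-like model of acetonitrile.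

How often such an estimate holds was counted on some computed cases of the class; for further cases it may hold less often.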